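A single group is changed between `COC(=O)c1ccc([C:6]2=[CH:1][O:3][C:2]2(C)C)cc1` and `CC[C:6]1=[CH:1][O:3][C:2]1(C)C`: the substituent on C6 is 4-(methoxycarbonyl)phenyl in the one and ethyl in the other. Each molecule contains a four-membered ring of three carbons and one oxygen. In that ring C1 and C6 share a double bond, C1 is bonded to O3, O3 to C2, and C2, which carries two methyl groups, closes the ring to C6. The step opens this ring, drawn for the 4-(methoxycarbonyl)phenyl member as `COC(=O)c1ccc([C:6]2=[CH:1][O:3][C:2]2(C)C)cc1>>COC(=O)c1ccc([C:6]([CH:1]=[O:3])=[C:2](C)C)cc1`. The ethyl member opens in the same way, to `CC[C:6]([CH:1]=[O:3])=[C:2](C)C`. O3-C2 breaks, O3-C1 rises to a double bond, C6-C2 rises to a double bond and C1-C6 drops to a single bond. Each product holds an aldehyde group on C6, and C6 is joined by its new double bond to the carbon with the two methyl groups.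

The varied group stands on neither end of the breaking bond. It sits on C6, the ring atom next to C2, and C6 is an end of both C1-C6 and C6-C2. What does exchanging this group do to the barrier? How long is O3-C2 at each transition state, and how far has that bond come? Where does each step end in energy?

Throughout, energies are given in electronic energy at ωB97M-V/def2-TZVP//B3LYP-D3(BJ)/def2-SVP in the gas phase, unless something else is named, and a barrier is counted from the reactant at its lowest located minimum. Going from one group to the other, from the 4-(methoxycarbonyl)phenyl member to the ethyl member the barrier in electronic energy above the reactant at its lowest located minimum at ωB97M-V/def2-TZVP//B3LYP-D3(BJ)/def2-SVP in the gas phase goes up by 1.8 kcal/mol, from 27.8 kcal/mol to 29.6 kcal/mol.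

Now the two transition states, looked at through the bond that breaks, O3-C2. For the progress of that bond, bond orders are Wiberg bond orders in the IAO basis, at B3LYP-D3(BJ)/def2-SVP. The two members are about the same in the O3-C2 distance and the share of its change in bond order that O3-C2 has made, all at the transition state. As for the place on the path, the transition state is central in both members. For the two open-chain products, the reaction energy in electronic energy between the separate, relaxed molecules of the two sides at ωB97M-V/def2-TZVP//B3LYP-D3(BJ)/def2-SVP in the gas phase for the ethyl member, -18.7 kcal/mol, is lower than that for the 4-(methoxycarbonyl)phenyl member, -16.0 kcal/mol. Last comes the pair of barriers from the geometry optimisations: the barrier in electronic energy above the reactant at its lowest located minimum at B3LYP-D3(BJ)/def2-SVP in the gas phase for the 4-(methoxycarbonyl)phenyl member, 24.0 kcal/mol, is lower than that for the ethyl member, 26.1 kcal/mol.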